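Look at the groups around the reacting atoms in `C/[CH:1]=[CH:3]\[CH3:6].C/[CH:2]=[N:7]/O>>C[CH:1]([CH:3]=[CH2:6])[CH:2](C)[NH:7]O`. Its class: steps of two public data sets, computed anew, in which bonds between the same elements form, break and change their order in the same pattern. The left-hand molecule is an alkene: C1 and C3 share the double bond, each of them carries a hydrogen, C1 bears a methyl group, and the methyl group on C3 is C6, with H6 as one of its hydrogens. The right-hand molecule is the oxime of acetaldehyde: C2 and N7 share a double bond, C2 bears a methyl group and a hydrogen, and N7 bears a hydroxyl group and no hydrogen. Both molecules are neutral, with no formal charge on any atom as drawn. Which atoms meet? Read the labels across the arrow. C2-C1 forms, a new carbon-carbon bond that joins the two molecules, and each of its two carbons carries a methyl group. And where does H6 end up? On nitrogen: C6-H6 breaks and N7-H6 forms. Now trace the double bonds. C3-C1 drops to a single bond, C6-C3 rises to a double bond, and C2-N7 drops to a single bond. How are the reacting atoms arranged at the saddle point? C1, C2, N7, H6, C6 and C3 form a ring of six atoms there. What do you have in the product, `[CH2:6]=[CH:3][CH:1](C)[CH:2](C)[NH:7]O`? It is a hydroxylamine: C1 now bears a vinyl group made of C3 and C6, and N7 bears the former H6 beside its hydroxyl group. Counted from the separated molecules: electronic energies, gas phase, geometries from B3LYP-D3(BJ)/def2-SVP throughout. At M06-2X/def2-TZVP this step's barrier is 35.9 kcal/mol, at ωB97M-V/def2-TZVP 37.6 kcal/mol: a move by +1.7 kcal/mol. Eight of ten of the 52 steps of its class computed alike show a move between +0.3 kcal/mol and +2.1 kcal/mol, with a median of +1.4 kcal/mol: this step lies inside that span. In eight of ten or more of these steps the class's median, added to the barrier at M06-2X/def2-TZVP, gave the barrier at ωB97M-V/def2-TZVP to within 1.1 kcal/mol: on a next step of the class computed alike allow for that much. For this step the sum is 37.3 kcal/mol and the barrier at ωB97M-V/def2-TZVP 37.6 kcal/mol: 0.3 kcal/mol apart, within the allowance; with nothing added the two barriers lie 1.7 kcal/mol apart; this step is itself among the 52 steps counted.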